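To the forecaster, the first thought on seeing `[H]/[O+:2]=[C-:8]\[CH:6](N)C(C)=O` was that a hydrogen would hop from one carbon to its neighbour. As drawn, C8 carries the formal negative charge and is bonded to the positively charged O2, which bears a hydrogen of its own. Next door sits C6, which holds the amino group, the acetyl group and H6. In the product `CC(=O)/[C:6](N)=[CH:8]\[OH:2]` the former H6 stands on C8. The C6-H6 bond breaks and the C8-H6 bond forms. In the drawing, C6-C8 rises to a double bond and C8-O2 drops to a single bond. The three reacting atoms C6, H6 and C8 make up a ring of three atoms at the transition state.

The forecaster reasoned that H6 would travel with its bonding pair toward the vacant orbital on C8. It reasoned that C6 should become short of electrons on the way. The forecaster thought the amino group on C6 would feed electrons into that gap and make the shift easier. In the forecaster's view the acetyl group would do little against the shift, since it would be conjugated with the new double bond. The forecaster argued that the oxygen lone pair would partly fill the vacant orbital on C8, so that the shift should cost more than in a carbene lacking the hydroxyl group. Weighing the two effects, it expected a barrier between those two extremes. On geometry, the forecaster judged that a shift through three centres would be tight and that H6 would lie near the middle of its short trip. It expected the breaking bond to be stretched only moderately and the forming bond to be a touch longer, and it guessed a central transition state.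

Now to what the calculation delivers, geometry to begin with. Starting from C6-H6 measuring 1.11 Å at the reactant end of the path, the optimised saddle point has C6-H6 measuring 1.32 Å at the transition state. For this breaking bond, the forecast of 1.30 Å for C6-H6 is 0.02 Å shorter than the calculated value and counts as a hit. On the other side of the triangle the same structure shows C8-H6 measuring 1.37 Å, and the bond ends as C8-H6 measuring 1.10 Å at the product end of the path. The blind forecast of 1.32 Å for C8-H6 at the transition state is 0.05 Å shorter than the calculated value and counts as a hit.

How far has each bond come at that point? A word on the bookkeeping: the bond orders are of Wiberg's kind, in the IAO basis and the charges are IAO charges, at B3LYP-D3(BJ)/def2-SVP. By that count, C6-H6 has made 46% of its change in bond order at the transition state, and C8-H6 has made 42% of its change in bond order. The computed path also carries a synchronicity of 0.96 at the transition state. As to where the saddle point sits, the blind forecast that the transition state would be central holds: the transition state is central.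

That leaves the height of the climb. The convention is this: unless something else is named, an energy here is an electronic energy at ωB97M-V/def2-TZVP on geometries from B3LYP-D3(BJ)/def2-SVP in the gas phase, and a barrier is counted from the minimum at the reactant end of the path. Across the three methods, the barrier in electronic energy above the minimum at the reactant end of the path in the gas phase, always with the saddle point and the minima on both sides as optimised at B3LYP-D3(BJ)/def2-SVP, comes to 25.4 kcal/mol at B3LYP-D3(BJ)/def2-SVP, 26.1 kcal/mol at M06-2X/def2-TZVP and 26.4 kcal/mol at ωB97M-V/def2-TZVP. Concerning that climb, the blind forecast of 20.0 kcal/mol for the barrier in electronic energy above the minimum at the reactant end of the path at ωB97M-V/def2-TZVP//B3LYP-D3(BJ)/def2-SVP in the gas phase lies 6.4 kcal/mol under the calculated value.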